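Student: How close can one come to the barrier and the transition-state geometry of this ring closure from the drawn structures alone?

Let me answer with one case, taken slowly. A forecaster was given the structures, the list of bonds that change, and the level and medium of the calculation. It was given no energy, no length and no bond order. The reaction it looked at is `[CH2:8]=[CH:3][CH:4]=[CH2:5].CS(=O)(=O)[C:6](C)=[CH2:7]>>CS(=O)(=O)[C@@:6]1(C)[CH2:5][CH:4]=[CH:3][CH2:8][CH2:7]1`. To fix the names, partner A is `[CH2:8]=[CH:3][CH:4]=[CH2:5]`, which bears C3, C4, C5 and C8, and partner B is `[CH2:7]=[C:6](C)S(C)(=O)=O`, which bears C6 and C7. Reading the drawing, C8-C7 forms and C5-C6 forms, and the product is a six-membered carbon ring. In that ring C3-C4 rises to a double bond. C8-C3 drops to a single bond, C4-C5 drops to a single bond, and C7-C6 drops to a single bond. C6 carries both a methyl group and the methylsulfonyl group, while C7 is a methylene end with nothing but hydrogens on it. In the product C6 has four carbon or sulfur neighbours and no hydrogen.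

Now the reasoning from these structures. The forecaster reasoned that the sulfonyl group would pull electron density out of the alkene and leave C7 as the carbon that is easier to attack. It expected C7 to be the more open end as well, so that the bond to C7 should be the shorter of the two forming bonds at the transition state. The bond to C6 was expected to stay long, because a carbon with four substituents would have to be built there. On the barrier, the forecaster argued that the methyl group and the sulfonyl group on C6 would both cost some energy of approach. It therefore expected a barrier somewhat above that of a simply activated alkene with a diene. On the position of the transition state, the forecaster reasoned that a strongly exothermic ring closure with long forming bonds should have an early transition state.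

Then the calculation, one question at a time, and geometry comes before energy. The reacting atoms form a ring of six atoms at the endo transition state, and the path runs in one stage. At the methylene end of partner B, the optimised structure has C8-C7 measuring 2.19 Å at the transition state. On this distance, the forecast of 2.15 Å for C8-C7 was 0.04 Å too short, which counts as a hit. At the substituted carbon, the same structure shows C5-C6 measuring 2.38 Å. The forecast of 2.45 Å for C5-C6 was 0.07 Å too long, which counts as a hit. For scale, the finished ring has C8-C7 measuring 1.53 Å at the product end of the path and C5-C6 measuring 1.54 Å.

Next, how high is the climb? A word on conventions is needed here: barriers are counted from the separated molecules; unless something else is named they are given in electronic energy, in the gas phase, at ωB97M-V/def2-TZVP//B3LYP-D3(BJ)/def2-SVP. On the geometry's own level the calculation finds a barrier of 9.8 kcal/mol in electronic energy above the separated molecules at B3LYP-D3(BJ)/def2-SVP in the gas phase. The split of that number into parts is this: the 18.0 kcal/mol of electronic energy to distort partner A, the 12.2 kcal/mol of electronic energy to distort partner B and the electronic interaction energy of -20.4 kcal/mol between them add up to the barrier of 9.8 kcal/mol in electronic energy above the separated molecules at B3LYP-D3(BJ)/def2-SVP in the gas phase. With the energy refined on the same geometry, the climb comes out as a barrier of 18.2 kcal/mol in electronic energy above the separated molecules at ωB97M-V/def2-TZVP//B3LYP-D3(BJ)/def2-SVP in the gas phase. As to that figure, the blind forecast of 19.0 kcal/mol for the barrier in electronic energy above the separated molecules at ωB97M-V/def2-TZVP//B3LYP-D3(BJ)/def2-SVP in the gas phase was 0.8 kcal/mol too high, which counts as a hit. The ring closure as a whole has a reaction energy in electronic energy between the separate, relaxed molecules of the two sides at ωB97M-V/def2-TZVP//B3LYP-D3(BJ)/def2-SVP in the gas phase that comes to -48.9 kcal/mol.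

What remains is where on the path the transition state lies, and bond orders speak to that. For their meaning, the bond orders are of Wiberg's kind, in the IAO basis and the charges are IAO charges, at B3LYP-D3(BJ)/def2-SVP. The two new bonds carry a C8-C7 bond order of 0.39 at the transition state and a C5-C6 bond order of 0.29. Expressed as progress, the two forming bonds have made 34% of their change in bond order on average. Concerning the position of the transition state, the blind forecast that the transition state would be early holds: the transition state is early.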